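Question: for the exchange `[Br-:6].CO[CH2:2][Br:7]>>CO[CH2:2][Br:6].[Br-:7]`, what does "the barrier" mean, and how does its value depend on the way it is quoted?

Answer. Start from the structures as drawn. The reacting carbon C2 is a methylene carbon. It carries two hydrogen atoms, the bromine Br7 and an oxygen atom, and that oxygen bears a methyl group. The partner is a free bromide ion, Br6, with a formal negative charge. In the products the same skeleton appears again, now with Br6 on C2 and with Br7 as the free anion. Two bonds change in this step: Br6-C2 forms and C2-Br7 breaks. Reactants and products are the same pair of species, `COCBr` and `[Br-]`, with the two bromine atoms swapped.

What remains open is this: how high does the saddle point lie, and which of several correct figures is meant by its height?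

A convention comes first: barriers are counted from the separated molecules; the geometries were optimised in that medium too; unless something else is named they are given in electronic energy, in a conductor-like polarizable continuum model of acetonitrile, at ωB97M-V/def2-TZVP//B3LYP-D3(BJ)/ma-def2-SVP (with p functions on hydrogen). In that convention the calculation finds a 6.2 kcal/mol barrier in electronic energy above the separated molecules at ωB97M-V/def2-TZVP//B3LYP-D3(BJ)/ma-def2-SVP (with p functions on hydrogen) in a conductor-like polarizable continuum model of acetonitrile.

Now the kind of energy is varied. Zero-point energy is the vibrational energy that a molecule keeps even in its lowest vibrational state. With it included, the same saddle point has a 5.7 kcal/mol barrier in electronic energy with zero-point energy above the separated molecules at ωB97M-V/def2-TZVP//B3LYP-D3(BJ)/ma-def2-SVP (with p functions on hydrogen) in a conductor-like polarizable continuum model of acetonitrile. As for the size of this change, going from electronic energy to electronic energy with zero-point energy at B3LYP-D3(BJ)/ma-def2-SVP (with p functions on hydrogen) in a conductor-like polarizable continuum model of acetonitrile moves the barrier, counted from the separated molecules, by 0.5 kcal/mol, which counts as about the same. The thermal terms come next and give a 5.6 kcal/mol barrier in enthalpy above the separated molecules at ωB97M-V/def2-TZVP//B3LYP-D3(BJ)/ma-def2-SVP (with p functions on hydrogen) in a conductor-like polarizable continuum model of acetonitrile.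

What happens on the way to free energy? Here going from electronic energy to free energy (harmonic, 1 atm) at B3LYP-D3(BJ)/ma-def2-SVP (with p functions on hydrogen) in a conductor-like polarizable continuum model of acetonitrile raises the barrier, counted from the separated molecules, by 5.3 kcal/mol. The computed value is then an 11.5 kcal/mol barrier in free energy (harmonic, 1 atm) above the separated molecules at ωB97M-V/def2-TZVP//B3LYP-D3(BJ)/ma-def2-SVP (with p functions on hydrogen) in a conductor-like polarizable continuum model of acetonitrile. The low vibrational modes can be treated in another way, and the result is a 12.4 kcal/mol barrier in free energy (low modes after Grimme, 1 atm) above the separated molecules at ωB97M-V/def2-TZVP//B3LYP-D3(BJ)/ma-def2-SVP (with p functions on hydrogen) in a conductor-like polarizable continuum model of acetonitrile. The standard state is the remaining choice. With the harmonic treatment it leads to a 9.6 kcal/mol barrier in free energy (harmonic, 1 M) above the separated molecules at ωB97M-V/def2-TZVP//B3LYP-D3(BJ)/ma-def2-SVP (with p functions on hydrogen) in a conductor-like polarizable continuum model of acetonitrile, and with the other treatment of the low modes to a 10.5 kcal/mol barrier in free energy (low modes after Grimme, 1 M) above the separated molecules at ωB97M-V/def2-TZVP//B3LYP-D3(BJ)/ma-def2-SVP (with p functions on hydrogen) in a conductor-like polarizable continuum model of acetonitrile.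

Finally the level of theory is varied while the structures stay fixed. What does each level make of the same saddle point? Set side by side, on the geometries optimised at B3LYP-D3(BJ)/ma-def2-SVP (with p functions on hydrogen), the saddle point's and those of the minima on both sides, the barrier in electronic energy above the separated molecules in a conductor-like polarizable continuum model of acetonitrile comes to 4.3 kcal/mol at B3LYP-D3(BJ)/ma-def2-SVP (with p functions on hydrogen), 3.6 kcal/mol at B3LYP-D3(BJ)/def2-TZVP, 6.8 kcal/mol at M06-2X/def2-TZVP, 7.2 kcal/mol at ωB97X-D/def2-TZVP and 6.2 kcal/mol at ωB97M-V/def2-TZVP.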